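Start with what the forecaster could see, and what it could not. It had the drawn structures, the list of bonds that change, and the method; it had no number from the calculation. You are in the same position for the next few minutes, so look at the reactant with me: `CN[N:6]([NH:4]C)[CH2:5][CH:3]=O`. N6 carries two methylamino groups, one of them through N4, and a methylene carbon, C5. C5 in turn carries the aldehyde carbon C3. What has to happen? N4-C3 forms, C5-C3 breaks, N6-N4 breaks, and you are left with two fragments, `C[NH:4][CH:3]=O` and `[CH2:5]=[N:6]NC`. Count the reacting atoms: N4, N6, C5 and C3 make a ring of four atoms.

How did the forecaster argue from there? The forecaster reasoned that N4 would attack the carbonyl carbon C3 while the other two bonds gave way. It expected a four-membered ring to allow only poor orbital overlap, so the barrier should lie above that of a simple addition of a nucleophile. It thought that the stability of the amide and of the new carbon-nitrogen double bond would pull the products down, yet it expected the climb to stay below that of a plain homolytic cleavage. On geometry, the forecaster argued that attack on the carbonyl group would run in front and that the carbon-carbon cleavage would trail. The new bond to nitrogen should therefore be fairly well made at the saddle point, and the carbon-carbon bond should be appreciably stretched but still present. From a forming bond that far on and a breaking bond partly stretched, the forecaster concluded that the transition state would be central.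

Now to the calculation, geometry before energy. At the saddle point it gives N4-C3 at 1.68 Å and C5-C3 at 1.59 Å and N6-N4 at 1.95 Å at the transition state. What do you hold these against? For the carbon-carbon bond the calculation gives C5-C3 measuring 1.52 Å at the reactant end of the path, and for the nitrogen-nitrogen bond N6-N4 measuring 1.47 Å. For the amide bond it gives N4-C3 measuring 1.35 Å at the product end of the path.

Lengths are one view; bond orders are another. A word on definitions: charges are IAO charges and bond orders are Wiberg bond orders in the IAO basis. How far has each bond come? N4-C3 stands at 50% of its change in bond order at the transition state, and N6-N4 stands at 47% of its change in bond order. The carbon-carbon bond is a different matter: C5-C3 stands at 12% of its change in bond order. On the sequence, along the path N4-C3 and N6-N4 change together, and along the path C5-C3 lags behind N6-N4. As an average, the three forming and breaking bonds have made 37% of their change in bond order on average at the transition state. Does the path pause anywhere? The path runs in one stage.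

Now you need the energies, and a convention for them: energies are given in electronic energy at B3LYP-D3(BJ)/def2-SVP in the gas phase, unless something else is named, and a barrier is counted from the minimum at the reactant end of the path. How high is the climb? The calculation gives a barrier of 29.9 kcal/mol in electronic energy above the minimum at the reactant end of the path at B3LYP-D3(BJ)/def2-SVP in the gas phase. Beyond the saddle point it gives a reaction energy of -37.5 kcal/mol in electronic energy between the minima at the two ends of the path at B3LYP-D3(BJ)/def2-SVP in the gas phase.

That leaves the verdicts, item by item. On the height of the climb: the blind forecast of 36.0 kcal/mol for the barrier in electronic energy above the minimum at the reactant end of the path at B3LYP-D3(BJ)/def2-SVP in the gas phase came out 6.1 kcal/mol too high. On the new bond to nitrogen: the blind forecast of 1.65 Å for N4-C3 at the transition state came out 0.03 Å too short, which counts as a hit. On the carbon-carbon bond: the forecast of 1.95 Å for C5-C3 came out 0.36 Å too long. On the place of the saddle point along the path: the blind forecast that the transition state would be central does not hold: this is an early transition state.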